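I start with what hangs on the reacting atoms in the drawing: `C[C@@H:9]1[C:8](=O)[O:1][CH2:6][CH:3]=[C:7]1Cl>>C/[CH:9]=[C:7](/Cl)[CH:3]=[CH2:6].O=[C:8]=[O:1]`. The reactant `C[C@@H:9]1[C:8](=O)[O:1][CH2:6][CH:3]=[C:7]1Cl` is a six-membered ring of one oxygen, O1, and five carbons. C9 carries a methyl group and one hydrogen, and it is the one stereocentre in the drawing. C8 is the carbonyl carbon of the ring's ester group, with its outer oxygen on it and the ring oxygen O1 as a neighbour. C6 is a plain methylene group joined to O1. C3 carries one hydrogen, and C7 carries the chlorine. C3 and C7 share the ring's carbon-carbon double bond, and C7 sits right next to the methyl-bearing C9. The step drawn here, read from left to right, is a retro-hetero-Diels-Alder loss of carbon dioxide from a 3,6-dihydro-2-pyranone to a diene.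

Going round the ring atom by atom, I see it taken apart at two places. C9-C8 breaks, which cuts the carbonyl carbon away from the methyl-bearing carbon. C6-O1 breaks, which cuts the ring oxygen away from the methylene group. These two cuts free the unit made of C8, O1 and the outer oxygen, and that unit leaves as `O=[C:8]=[O:1]`. Within it, O1-C8 rises to a double bond. The four remaining ring carbons, C9, C7, C3 and C6, stay linked as a chain and become the diene `[CH2:6]=[CH:3]/[C:7](Cl)=[CH:9]\C`. Along that chain, C9-C7 rises to a double bond, C3-C6 rises to a double bond, and C7-C3 drops to a single bond.

Now I keep track of where the groups land. The methyl group stays on C9, which is now an end carbon of the diene, a doubly bonded carbon with one hydrogen and no longer a stereocentre. The chlorine stays on C7, an inner carbon of the diene. These two groups stood on neighbouring ring carbons in the reactant, and they stand on the two carbons of one double bond in the product. C3 keeps its hydrogen, and C6 is the methylene end of the diene. The atoms of the reactant are exactly those of the two products.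

How far a bond has come means the share that it has made of its change in Wiberg bond order between the path's two ends; energies are electronic, at B3LYP-D3(BJ)/def2-SVP, in the gas phase, counted from the minimum at the reactant end of the path. The step has a barrier of 44.1 kcal/mol and a reaction energy of -0.4 kcal/mol. The saddle point in numbers: C9-C8 1.77 Å (bond order 0.61) and C6-O1 2.21 Å (bond order 0.27). On the mean the two breaking bonds have come 53% of their way at the saddle point; the 409 steps of its class computed alike show a median of 53%, eight of ten between 50% and 56%: this step lies inside that span. Cut in two at their median reaction energy, -0.4 kcal/mol, these steps stand so: the half with the lower reaction energies has its saddle points at a median of 53%, the other half at 54%: within a point of each other: in this class the two halves do not part; this step is of the half with the lower reaction energies. Beside two other classes computed alike, from the most downhill on, each with its median reaction energy and the median of how far the bonds have come at its saddle points: 120 steps of the kind a 1,3-dipolar cycloaddition of an azomethine imine to an alkene: -37.5 kcal/mol, 31%; 195 steps of the kind a rearrangement of an isocyanide to a nitrile: -19.3 kcal/mol, 61%; this step's own class, 409 steps: -0.4 kcal/mol, 53%. Over the steps of this step's class the bond in C9-C8's place is the further along at the saddle point in 0 of every 100, the one in C6-O1's place in 100; in 0 the two are level or no call can be made; in this step C6-O1 is the further along. On a next step of this step's class allow for 3 points to either side of the class's median: eight of ten or more of its steps lie within that.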